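The forecaster saw the two reacting structures, the bonds that change, the level and the medium, and it saw no number from the calculation. The reaction as drawn is `C(n1c2c(n[c:8](nc2nc1)[Cl:9])Cl)C(=O)OCC.[n-:6]1cccc1>>c1cc[n:6](c1)-[c:8]1nc(c2c(n1)ncn2CC(OCC)=O)Cl.[Cl-:9]`. The drawing shows an attack by an anionic nucleophile at a halogen-bearing aromatic carbon.

The substrate has a five-membered ring fused to a six-membered ring. Two carbons of the six-membered ring each carry a chlorine, and a ring nitrogen of the five-membered ring carries the ethyl ester side chain. C8 bears Cl9 and stands between two ring nitrogens. The pyrrolide carries its negative charge on N6. Between the two sides of the equation the C8-N6 bond forms and the C8-Cl9 bond breaks, while the other chlorine and the ester side chain appear unchanged in the product.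

The forecaster judged the ring around C8 to be strongly electron-poor. It reasoned that negative charge arriving at C8 could spread onto both flanking nitrogens, so the addition should be well supported. It also reasoned that the pyrrolide would be a fairly weak nucleophile because its charge would be shared around its ring. The forecaster assumed that the anion and the ring would be strongly bound to each other at the outset, and it reasoned that some of this binding would have to be given up to turn the anion toward C8. The forecaster concluded that this cost would leave a real barrier. It argued that a weak nucleophile would have to come close before the ring accepted the charge, and it expected the C8-N6 distance to be longer than a normal single bond. It expected the C8-Cl9 bond to be stretched at the highest point, since chloride should be a good leaving group.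

Now for the numbers. Barriers count from the partners' complex, in gas-phase electronic energy. The source of energies and coordinates is OrbMol v2, which is a neural network potential.

How high is the climb? This step has a barrier that comes to 7.6 kcal/mol. The blind forecast of 11.0 kcal/mol for the barrier turned out 3.4 kcal/mol too high. Across the whole step the computation shows a reaction energy that comes to -43.2 kcal/mol between the path's two minima, with the products together as one complex. The start is one located arrangement of the partners, in one conformer, which need not be the lowest.

Next comes the geometry, beginning with the new bond. GFN2-xTB gave the Wiberg bond orders and the charges. The product has C8-N6 of length 1.41 Å at the path's end, and the saddle point shows C8-N6 measuring 2.08 Å at the transition state. The forecast of 1.85 Å for C8-N6 ended up 0.23 Å too short. The same bond has a C8-N6 bond order of 0.37. On the charge between the two partners, the pyrrolide has given up electron density at the saddle point, and the substrate has taken up electron density at the transition state.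

The leaving chlorine comes next, with a C8-Cl9 bond order of 0.94 in the transition structure. The reactant has C8-Cl9 of length 1.74 Å at the reactant end, and the saddle point shows C8-Cl9 measuring 1.76 Å at the saddle point. The forecast of 1.95 Å for C8-Cl9 proved 0.19 Å too long. The potential approximates ωB97M-V with def2-TZVPD. To match DFT on like steps, the energy of the saddle point was lowered by three tenths of a kcal/mol.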